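Two reactants stand side by side: `[CH2:5]=[CH:2][C@H:7]([O:9][C:4](=[CH2:1])C)OC(F)(F)F` and `[CH2:5]=[CH:2][C@@H:7]([O:9][C:4](=[CH2:1])C)c1ccco1`. In each, O9 joins C7 to C4, and C4 bears a methyl group and the methylene end C1. C7 bears a vinyl unit, made of C2 and the methylene end C5, and one further group. That further group is the only difference between the two: a trifluoromethoxy group in one member, a 2-furyl ring in the other.

Which bonds change? C1-C5 forms and O9-C7 breaks, with the six reacting atoms in a chair ring at the transition state. C4-O9 and C7-C2 rise to double bonds, while C1-C4 and C2-C5 drop to single bonds. The varied group sits directly on C7, an atom that loses a bond.

What might such a group do there? The forecaster reasoned that C7 would carry partial positive charge at the transition state. It argued that the 2-furyl ring would spread this charge over the ring. The forecaster judged that the trifluoromethoxy group would pull electron density away from C7. It also expected the two oxygens on C7 to hold that reactant down. The forecaster concluded that the 2-furyl member should have the lower barrier, and it guessed a figure for the gap.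

Energies are given in electronic energy at ωB97M-V/def2-TZVP//B3LYP-D3(BJ)/def2-SVP in the gas phase, unless something else is named, and a barrier is counted from the reactant at its lowest located minimum. On the order of the two members, the blind forecast that the 2-furyl member would have the lower barrier holds: the barrier in electronic energy above the reactant at its lowest located minimum at ωB97M-V/def2-TZVP//B3LYP-D3(BJ)/def2-SVP in the gas phase for the trifluoromethoxy member, 34.4 kcal/mol, is higher than that for the 2-furyl member, 30.6 kcal/mol. The blind forecast of 3.0 kcal/mol for the gap by which the 2-furyl member would lie below the other, both barriers taken in electronic energy above the reactant at its lowest located minimum at ωB97M-V/def2-TZVP//B3LYP-D3(BJ)/def2-SVP in the gas phase, came out 0.8 kcal/mol too small, which counts as a hit.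

What, then, does the swap at C7 do to the barrier? The barrier in electronic energy above the reactant at its lowest located minimum at ωB97M-V/def2-TZVP//B3LYP-D3(BJ)/def2-SVP in the gas phase of the trifluoromethoxy member lies 3.8 kcal/mol above that of the 2-furyl member.

What happens at the two transition states? For these structures, by bond order is meant the Wiberg bond order in the IAO basis, at B3LYP-D3(BJ)/def2-SVP. The group stands on C7. The bond to ask about next is O9-C7. The share of its change in bond order that O9-C7 has made at the transition state of the 2-furyl member, 57%, and that at the transition state of the trifluoromethoxy member, 56%, are about the same. In length, O9-C7 at the transition state of the 2-furyl member, 1.96 Å, is longer than that bond at the transition state of the trifluoromethoxy member, 1.90 Å.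

Then comes the new bond C1-C5, joining the two methylene ends. The share of its change in bond order that C1-C5 has made at the transition state of the 2-furyl member, 23%, is smaller than that at the transition state of the trifluoromethoxy member, 32%.

How do the two bonds compare inside each member? Within the first, O9-C7 is further along than C1-C5 at the transition state of the 2-furyl member. Within the second, O9-C7 is further along than C1-C5 at the transition state of the trifluoromethoxy member. On position along the path, the transition state of the 2-furyl member is early, and the transition state of the trifluoromethoxy member is central.

Where does the step end? Both products are ketones, with a double bond between C2 and C7. For these products, the reaction energy in electronic energy between the separate, relaxed molecules of the two sides at ωB97M-V/def2-TZVP//B3LYP-D3(BJ)/def2-SVP in the gas phase for the trifluoromethoxy member, -18.4 kcal/mol, is higher than that for the 2-furyl member, -24.1 kcal/mol. In the calculation, the barrier in electronic energy above the reactant at its lowest located minimum at B3LYP-D3(BJ)/def2-SVP in the gas phase for the trifluoromethoxy member, 28.5 kcal/mol, is higher than that for the 2-furyl member, 21.8 kcal/mol.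

Does the C1-C5 distance at the transition state go along with the barrier in this pair? As a distance, C1-C5 at the transition state of the trifluoromethoxy member, 2.35 Å, is shorter than that bond at the transition state of the 2-furyl member, 2.55 Å.

In this pair the lower barrier in electronic energy above the reactant at its lowest located minimum at ωB97M-V/def2-TZVP//B3LYP-D3(BJ)/def2-SVP in the gas phase goes with the longer C1-C5 distance at the transition state.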